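Notes to self on one swapped group in one rearrangement. Start with the drawings: `CO[C:7](=[CH2:9])[O:4][CH2:8][C:1](c1cccc(Cl)c1)=[CH2:5]>>CO[C:7]([CH2:9][CH2:5][C:1](c1cccc(Cl)c1)=[CH2:8])=[O:4]` is the 3-chlorophenyl member and `CO[C:7](=[CH2:9])[O:4][CH2:8][C:1](C(=O)N(C)C)=[CH2:5]>>CO[C:7]([CH2:9][CH2:5][C:1](C(=O)N(C)C)=[CH2:8])=[O:4]` is the dimethylcarbamoyl member. In both, C7 carries a methoxy group, O4 and the methylene end C9. O4 is joined to C8, C8 to C1, and C1 carries the methylene end C5 by a double bond. C9-C5 forms and O4-C8 breaks, and the atoms C9, C7, O4, C8, C1 and C5 make up a ring of six. In the drawn product, C7-O4 and C1-C8 rise to double bonds and C1-C5 and C7-C9 drop to single bonds.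

The one change is the group on C1. That atom neither forms nor breaks a bond of its own here, but it stands next to C5 and to C8, the two atoms that do.

The forecaster reasoned that the allyl half would take on partial cation character as the carbon-oxygen bond stretched. It reasoned that the chlorinated ring would accommodate developing charge at C1 and stabilise the transition state, but that premise is mistaken: an allyl cation carries its charge on the end carbons, here C5 and C8, not on the middle carbon that bears the ring. The forecaster expected the dimethylcarbamoyl group to drain density from the allyl fragment and raise the barrier. The forecaster pictured that group twisting in the boat and gaining little from conjugation. The forecaster concluded that the 3-chlorophenyl member would have the lower barrier and guessed a size for the gap.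

What follows is electronic energy at ωB97M-V/def2-TZVP on geometries from B3LYP-D3(BJ)/def2-SVP in the gas phase, with each barrier counted from the reactant at its lowest located minimum, wherever nothing else is named. The members are compared by their boat transition states, and the chair ones are left out. The blind forecast that the 3-chlorophenyl member would have the lower barrier does not hold: the barrier in electronic energy above the reactant at its lowest located minimum at ωB97M-V/def2-TZVP//B3LYP-D3(BJ)/def2-SVP in the gas phase for the 3-chlorophenyl member, 26.2 kcal/mol, is higher than that for the dimethylcarbamoyl member, 24.3 kcal/mol. On the size, the blind forecast of 2.5 kcal/mol for the gap by which the 3-chlorophenyl member would lie below the other, both barriers taken in electronic energy above the reactant at its lowest located minimum at ωB97M-V/def2-TZVP//B3LYP-D3(BJ)/def2-SVP in the gas phase, came out 4.4 kcal/mol too large.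

In the calculation, the barrier in electronic energy above the reactant at its lowest located minimum at ωB97M-V/def2-TZVP//B3LYP-D3(BJ)/def2-SVP in the gas phase of the 3-chlorophenyl member lies 1.9 kcal/mol above that of the dimethylcarbamoyl member. For comparison, the barrier in electronic energy above the reactant at its lowest located minimum at B3LYP-D3(BJ)/def2-SVP in the gas phase for the 3-chlorophenyl member, 21.5 kcal/mol, is higher than that for the dimethylcarbamoyl member, 18.5 kcal/mol.

Now the two transition states, one bond at a time. The group stands on C1, next to C5. The bond to ask about at that end is C9-C5. C9-C5 at the transition state of the dimethylcarbamoyl member, 2.25 Å, is shorter than that bond at the transition state of the 3-chlorophenyl member, 2.47 Å. C8 is the other neighbour of C1. The bond to ask about there is O4-C8. O4-C8 at the transition state of the 3-chlorophenyl member, 1.82 Å, is longer than that bond at the transition state of the dimethylcarbamoyl member, 1.69 Å.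

How far have these bonds come? By bond order is meant the Wiberg bond order in the IAO basis, at B3LYP-D3(BJ)/def2-SVP. Averaged over the pair of bonds, the mean share of their change in bond order that the two forming and breaking bonds have made at the transition state of the dimethylcarbamoyl member, 36%, and that at the transition state of the 3-chlorophenyl member, 37%, are about the same. Bond by bond, at the transition state of the dimethylcarbamoyl member, C9-C5 and O4-C8 are about equally far along, while at the transition state of the 3-chlorophenyl member, C9-C5 is less advanced than O4-C8. For the evenness of the two changes, the synchronicity at the transition state of the dimethylcarbamoyl member, 0.97, is larger than that at the transition state of the 3-chlorophenyl member, 0.74. On position along the path, the transition state is early in both members.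

The products are `C=C(CCC(=O)OC)c1cccc(Cl)c1` and `C=C(CCC(=O)OC)C(=O)N(C)C`. At the end of the step, the reaction energy in electronic energy between the reactant and the product, each at its lowest located minimum at ωB97M-V/def2-TZVP//B3LYP-D3(BJ)/def2-SVP in the gas phase for the 3-chlorophenyl member, -37.0 kcal/mol, is higher than that for the dimethylcarbamoyl member, -39.1 kcal/mol.

Does the O4-C8 distance at the transition state go along with the barrier here?

In this pair the lower barrier in electronic energy above the reactant at its lowest located minimum at ωB97M-V/def2-TZVP//B3LYP-D3(BJ)/def2-SVP in the gas phase goes with the shorter O4-C8 distance at the transition state.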